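Bonds to make and break in `F[C:8](=[CH2:6])[CH2:4][N:5]=[N+:3]=[N-:7]>>F[C:8]([CH2:6][N:7]=[N+:3]=[N-:5])=[CH2:4]`: N7-C6 forms and N5-C4 breaks. Reading the drawing: C8 carries the fluorine and is bonded to both C4 and C6. On the left, C8 is double-bonded to C6, and C4 holds the nitrogen chain through N5; that chain runs N5, N3, N7, with N7 at the free end. On the right, C6 holds the chain through N7, and N5 is the free end. In the carbon frame, C4-C8 rises to a double bond and C8-C6 drops to a single bond. The chain of three nitrogens has moved from one end of the three-carbon unit to the other.

The step drawn here, read from left to right, is a [3,3]-sigmatropic shift of an allylic azide (Winstein rearrangement). The molecules on the two sides of this step are the same, though atoms have changed places: the step is degenerate.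

Open questions for later me: how high is the saddle point above the reactant? Is that one number, or does it shift with what I call energy? And where does the step end up?

Fix the convention now. The setting, unless another is named: electronic energy, ωB97M-V/def2-TZVP//B3LYP-D3(BJ)/def2-SVP, the gas phase, with a barrier measured from the reactant at its lowest located minimum. In that bare form, the saddle point stands at a barrier of 29.3 kcal/mol at ωB97M-V/def2-TZVP//B3LYP-D3(BJ)/def2-SVP in the gas phase, in electronic energy, above the reactant at its lowest located minimum.

Now go through the kinds of energy, one term at a time, for the same saddle point and the same reactant. Zero-point energy is the opening term, and with it the climb comes to a barrier of 28.0 kcal/mol at ωB97M-V/def2-TZVP//B3LYP-D3(BJ)/def2-SVP in the gas phase, in electronic energy with zero-point energy, above the reactant at its lowest located minimum. Going from electronic energy to electronic energy with zero-point energy at B3LYP-D3(BJ)/def2-SVP in the gas phase lowers the barrier, counted from the reactant at its lowest located minimum, by 1.3 kcal/mol.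

The enthalpy of activation is the heat content of the saddle point minus that of the reactant, each built from its electronic energy plus its zero-point and thermal terms. Enthalpy is the next stop, and the climb there comes to a barrier of 27.5 kcal/mol at ωB97M-V/def2-TZVP//B3LYP-D3(BJ)/def2-SVP in the gas phase, in enthalpy, above the reactant at its lowest located minimum. Going from electronic energy to enthalpy at B3LYP-D3(BJ)/def2-SVP in the gas phase lowers the barrier, counted from the reactant at its lowest located minimum, by 1.8 kcal/mol.

Free energy is the stop after that, with the saddle point at a barrier of 29.1 kcal/mol at ωB97M-V/def2-TZVP//B3LYP-D3(BJ)/def2-SVP in the gas phase, in free energy (harmonic, 1 atm), above the reactant at its lowest located minimum. Going from electronic energy to free energy (harmonic, 1 atm) at B3LYP-D3(BJ)/def2-SVP in the gas phase moves the barrier, counted from the reactant at its lowest located minimum, by 0.2 kcal/mol: the two values count as about the same.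

How the low modes are handled is the next switch. The Grimme treatment brings a barrier of 28.6 kcal/mol at ωB97M-V/def2-TZVP//B3LYP-D3(BJ)/def2-SVP in the gas phase, in free energy (low modes after Grimme, 1 atm), above the reactant at its lowest located minimum. Going from electronic energy to free energy (low modes after Grimme, 1 atm) at B3LYP-D3(BJ)/def2-SVP in the gas phase moves the barrier, counted from the reactant at its lowest located minimum, by 0.7 kcal/mol: the two values count as about the same.

The standard state is the last switch here. What happens to each of those two free energies when it is changed? The harmonic treatment gives a barrier of 29.1 kcal/mol at ωB97M-V/def2-TZVP//B3LYP-D3(BJ)/def2-SVP in the gas phase, in free energy (harmonic, 1 M), above the reactant at its lowest located minimum. The Grimme treatment gives a barrier of 28.6 kcal/mol at ωB97M-V/def2-TZVP//B3LYP-D3(BJ)/def2-SVP in the gas phase, in free energy (low modes after Grimme, 1 M), above the reactant at its lowest located minimum.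

Last question: where does the step lead? The step has a reaction energy of 0.0 kcal/mol at ωB97M-V/def2-TZVP//B3LYP-D3(BJ)/def2-SVP in the gas phase, in electronic energy, between the minima at the two ends of the path. The path shows a reaction energy of 0.0 kcal/mol at B3LYP-D3(BJ)/def2-SVP in the gas phase, in electronic energy, between the minima at the two ends of the path.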